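In `COc1cccc(-c2cccc[c:2]2[N+:7]#[C-:4])c1`, C2 is a carbon of a benzene ring and bears the isocyano group through N7, with C4 as the terminal atom of that group. One ring neighbour of C2 carries a second benzene ring, joined by a single carbon-carbon bond, and the other ring neighbour bears a hydrogen. The second ring has a methoxy group meta to that link. The other side of the step is `COc1cccc(-c2cccc[c:2]2[C:4]#[N:7])c1`, an isomer of the reactant.

As drawn, from left to right, this step is a rearrangement of an isocyanide to a nitrile.

As drawn, the reactant has a formal positive charge on N7 and a formal negative charge on C4, and a triple bond joins the two atoms. N7 is bonded to both C2 and C4, whereas C4 has N7 as its sole partner. In the product, C2 bears a cyano group, in which C4 is the carbon and N7 the terminal nitrogen, and both atoms are formally uncharged. Comparing the two sides, one bond is new and one is gone: C2-C4 forms and C2-N7 breaks. The atom attached to the ring at C2 is a nitrogen in the reactant and a carbon in the product, and the sequence along the substituent reads C2, N7, C4 on one side and C2, C4, N7 on the other.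

Electronic energies in the gas phase are used throughout; each reaction energy is taken between the reactant and the product, each at its lowest located minimum; one set of geometries, optimised at B3LYP-D3(BJ)/def2-SVP, serves both levels. This step's reaction energy reads -19.7 kcal/mol at B3LYP-D3(BJ)/def2-SVP and -21.3 kcal/mol at B3LYP-D3(BJ)/def2-TZVP: a shift of -1.6 kcal/mol. In this class, with 192 steps counted, the shift has its median at -1.6 kcal/mol; -1.7 kcal/mol to -1.3 kcal/mol holds eight of ten; this step is among those counted and lies inside that span. For a further step of this class, the class's rule gives its reaction energy at B3LYP-D3(BJ)/def2-TZVP as the one at B3LYP-D3(BJ)/def2-SVP less 1.6 kcal/mol; the margin is 0.3 kcal/mol, that span's farthest reach from its median; the margin is on the shift between the two levels alone, not on how accurate either level is. Worked on this step, -19.7 kcal/mol less 1.6 kcal/mol makes -21.3 kcal/mol: the value at B3LYP-D3(BJ)/def2-TZVP, to the tenth.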